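The ring of atoms in which the bonds change can be read from the reaction as drawn: `C1C[C:1](=[CH2:2])[C:5]1=[CH2:9].COCC[CH:3]=[O:8]>>COCC[C@H:3]1[CH2:9][C:5]2=[C:1](CC2)[CH2:2][O:8]1`. Six reacting atoms make up that ring, and the transition state is exo. C9, C5, C1 and C2 belong to the diene `C=C1CCC1=C`, while C3 and O8 belong to the carbonyl group of `COCCC=O`.

Which bonds change? Two bonds form: C9-C3 and C2-O8. C3-O8 drops to a single bond. C9-C5 and C1-C2 each drop to a single bond, and C5-C1 rises to a double bond. The four-membered ring of the diene stays intact in the product `COCC[C@H:3]1[CH2:9][C:5]2=[C:1](CC2)[CH2:2][O:8]1`, and the chain with the methoxy group stays on C3.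

The step drawn here, read from left to right, is a hetero-Diels-Alder reaction of a diene with a heterodienophile.

How high is the saddle point of this step above the starting molecules, and how many different numbers can answer that for one and the same structure?

An energy needs its terms named first: unless the sentence names something else, read every energy as electronic energy at ωB97M-V/def2-TZVP on geometries from B3LYP-D3(BJ)/def2-SVP in the gas phase and every barrier as measured from the separated molecules. The computed saddle point has a 28.3 kcal/mol barrier above the separated molecules, in electronic energy at ωB97M-V/def2-TZVP//B3LYP-D3(BJ)/def2-SVP in the gas phase.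

What happens once zero-point energy enters? The same saddle point then carries a 30.6 kcal/mol barrier above the separated molecules, in electronic energy with zero-point energy at ωB97M-V/def2-TZVP//B3LYP-D3(BJ)/def2-SVP in the gas phase.

Enthalpy is the next kind of energy to place. For this step the calculation finds a 29.7 kcal/mol barrier above the separated molecules, in enthalpy at ωB97M-V/def2-TZVP//B3LYP-D3(BJ)/def2-SVP in the gas phase.

What of the free energy? The free energy of activation is the free energy of the saddle point minus that of the separated starting molecules, each taken at a stated temperature and standard state. The first value to place here is a 43.2 kcal/mol barrier above the separated molecules, in free energy (harmonic, 1 atm) at ωB97M-V/def2-TZVP//B3LYP-D3(BJ)/def2-SVP in the gas phase.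

How do the low modes enter? Treated in that way, the step has a 43.9 kcal/mol barrier above the separated molecules, in free energy (low modes after Grimme, 1 atm) at ωB97M-V/def2-TZVP//B3LYP-D3(BJ)/def2-SVP in the gas phase.

And the standard state? Going back to the harmonic treatment, the other standard state gives a 41.3 kcal/mol barrier above the separated molecules, in free energy (harmonic, 1 M) at ωB97M-V/def2-TZVP//B3LYP-D3(BJ)/def2-SVP in the gas phase. With both choices made, the step has a 42.1 kcal/mol barrier above the separated molecules, in free energy (low modes after Grimme, 1 M) at ωB97M-V/def2-TZVP//B3LYP-D3(BJ)/def2-SVP in the gas phase.

Where does the step lead, from the two starting molecules to the bicyclic product?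

The step shows a reaction energy of -14.2 kcal/mol between the minima at the two ends of the path, in electronic energy at B3LYP-D3(BJ)/def2-SVP in the gas phase.

The path has a reaction energy of -17.4 kcal/mol between the minima at the two ends of the path, in electronic energy at ωB97M-V/def2-TZVP//B3LYP-D3(BJ)/def2-SVP in the gas phase.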